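`N[CH:9]([C:6](=O)O)[N:3](O)[NH2:2]`

The bonds to account for are C6-N2, C6-C9, N2-N3 and C9-N3, and their atoms carry labels in this reaction: `N[CH:9]([C:6](=O)O)[N:3](O)[NH2:2]>>O=[C:6](O)[NH2:2].N/[CH:9]=[N:3]\O`. The steps of its class are taken from two public data sets and computed anew: those in which the same pattern of bonds between the same elements forms, breaks and changes in order. The starting material is one small open-chain molecule with no formal charge, an amino acid whose alpha carbon, C9, carries four different things: a hydrogen, an amino group, the carboxyl carbon C6, and N3. N3 has three single bonds: to C9, to a hydroxyl group, and to N2. N2 is the nitrogen of a terminal amino group and carries two hydrogens. So the reacting atoms lie in a chain that runs C6, C9, N3, N2, with nitrogen joined straight to nitrogen at its far end. C6 bears a carbonyl oxygen and a hydroxyl group, and as drawn both stay on it. The amino group and the hydrogen on C9 stay on that carbon as well, and the hydroxyl group stays on N3. No hydrogen changes place between the two sides of the drawing. Two bonds break: C6-C9, the carbon-carbon bond that holds the carboxyl group on the chain, and N2-N3, the nitrogen-nitrogen bond. One new bond forms, C6-N2, and C9-N3 rises to a double bond. At the saddle point the reacting atoms form a ring of four atoms. One molecule goes in and two come out: carbamic acid, `[NH2:2][C:6](=O)O`, in which C6 now bears N2, and `N/C=N\O`, which holds the new carbon-nitrogen double bond.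

Both barriers are electronic energies in the gas phase, counted from the minimum at the reactant end of the path, on geometries from B3LYP-D3(BJ)/def2-SVP. This step's barrier is 67.5 kcal/mol at B3LYP/def2-SVP and 67.6 kcal/mol at B3LYP-D3(BJ)/def2-SVP: it moves by +0.1 kcal/mol. For that change the class's median is -0.7 kcal/mol over 48 steps computed alike; eight of ten lie between -1.4 kcal/mol and 0.0 kcal/mol; this step lies over the upper end of that span. For a next step of this class computed alike: add the class's median to the barrier at B3LYP/def2-SVP and allow for 0.7 kcal/mol: in eight of ten or more of these steps the sum lay that near the barrier at B3LYP-D3(BJ)/def2-SVP. For this step the sum did not come within the allowance: 66.8 kcal/mol, 0.8 kcal/mol from its barrier at B3LYP-D3(BJ)/def2-SVP; without the median added the miss is 0.1 kcal/mol; this step is itself among the 48 steps counted.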